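What is the barrier of this step, and how does its number change with the kind of energy, the level of theory and the medium?

In `C[S:9][O:2][CH2:5][C:3]#[C:8]c1ccccn1>>C[S@@:9](=[O:2])[C:8](c1ccccn1)=[C:3]=[CH2:5]`, S9 carries a methyl group and is bonded to O2, O2 sits on the methylene carbon C5, and C5 is bonded to the alkyne carbon C3. The other alkyne carbon, C8, carries the pyridine ring through the ring carbon next to nitrogen. The new bond C8-S9 forms and C5-O2 breaks. In the same step, C3-C5 and O2-S9 each gain double-bond character, and C3-C8 drops from a triple to a double bond. At the transition state the reacting atoms form a ring of five atoms.

The step drawn here, read from left to right, is a [2,3]-sigmatropic rearrangement of a propargylic sulfenate to an allenyl sulfoxide.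

The forecaster reasoned that the fragile oxygen-sulfur link of the reactant would give way to a much stronger bond in the product. It expected the change from alkyne to allene to cost something, and it expected the pyridyl ring on C8 to stabilise the allene. The forecaster concluded that the product would lie below the reactant. The forecaster pictured sulfur attacking C8 in a compact ring while C5-O2 lengthened. It expected some cost from bending the linear alkyne, and it expected the pyridyl ring to ease the attack.

For everything below, unless the sentence names something else, read every energy as electronic energy at ωB97M-V/def2-TZVP on geometries from B3LYP-D3(BJ)/def2-SVP in the gas phase and every barrier as measured from the reactant at its lowest located minimum. The step has a barrier that comes to 13.4 kcal/mol above the reactant at its lowest located minimum, in electronic energy at ωB97M-V/def2-TZVP//B3LYP-D3(BJ)/def2-SVP in the gas phase. For the height of the saddle point, the blind forecast of 21.0 kcal/mol for the barrier in electronic energy above the reactant at its lowest located minimum at ωB97M-V/def2-TZVP//B3LYP-D3(BJ)/def2-SVP in the gas phase lies 7.6 kcal/mol over the calculated value.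

Zero-point energy is the vibrational energy that a molecule keeps even in its lowest vibrational state. With that term the step has a barrier that comes to 12.1 kcal/mol above the reactant at its lowest located minimum, in electronic energy with zero-point energy at ωB97M-V/def2-TZVP//B3LYP-D3(BJ)/def2-SVP in the gas phase. Enthalpy comes next, with a barrier that comes to 11.6 kcal/mol above the reactant at its lowest located minimum, in enthalpy at ωB97M-V/def2-TZVP//B3LYP-D3(BJ)/def2-SVP in the gas phase. Free energy brings a barrier that comes to 14.0 kcal/mol above the reactant at its lowest located minimum, in free energy (harmonic, 1 atm) at ωB97M-V/def2-TZVP//B3LYP-D3(BJ)/def2-SVP in the gas phase. The treatment of the low modes brings a barrier that comes to 13.1 kcal/mol above the reactant at its lowest located minimum, in free energy (low modes after Grimme, 1 atm) at ωB97M-V/def2-TZVP//B3LYP-D3(BJ)/def2-SVP in the gas phase. Another standard state brings a barrier that comes to 14.0 kcal/mol above the reactant at its lowest located minimum, in free energy (harmonic, 1 M) at ωB97M-V/def2-TZVP//B3LYP-D3(BJ)/def2-SVP in the gas phase. With the low modes treated in that standard state, the step has a barrier that comes to 13.1 kcal/mol above the reactant at its lowest located minimum, in free energy (low modes after Grimme, 1 M) at ωB97M-V/def2-TZVP//B3LYP-D3(BJ)/def2-SVP in the gas phase.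

The level of theory is the next question. The barrier in electronic energy above the reactant at its lowest located minimum in the gas phase, always with the saddle point and the minima on both sides as optimised at B3LYP-D3(BJ)/def2-SVP, comes to 16.5 kcal/mol at B3LYP-D3(BJ)/def2-SVP, 19.7 kcal/mol at M06-2X/6-311+G(d,p), 20.5 kcal/mol at M06-2X/6-31G(d), 16.8 kcal/mol at M06-2X/def2-TZVP and 13.4 kcal/mol at ωB97M-V/def2-TZVP.

The continuum models come last. Going from the gas phase to a conductor-like polarizable continuum model of acetonitrile at B3LYP-D3(BJ)/def2-SVP, in electronic energy, moves the barrier, counted from the reactant at its lowest located minimum, by 0.5 kcal/mol: the two values count as about the same. Going from the gas phase to a conductor-like polarizable continuum model of toluene at B3LYP-D3(BJ)/def2-SVP, in electronic energy, moves the barrier, counted from the reactant at its lowest located minimum, by 0.2 kcal/mol: the two values count as about the same.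

The path ends with a reaction energy of -5.2 kcal/mol between the minima at the two ends of the path, in electronic energy at ωB97M-V/def2-TZVP//B3LYP-D3(BJ)/def2-SVP in the gas phase. The calculation also has a reaction energy of 4.3 kcal/mol between the minima at the two ends of the path, in electronic energy at B3LYP-D3(BJ)/def2-SVP in the gas phase. The blind forecast of -16.0 kcal/mol for the reaction energy in electronic energy between the reactant and the product, each at its lowest located minimum at ωB97M-V/def2-TZVP//B3LYP-D3(BJ)/def2-SVP in the gas phase lies 10.8 kcal/mol under the calculated value.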